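Both sides of this step hold the same molecule with every bond in place: a pyridine ring carrying a methyl amide and an amino group, joined to a benzene ring that bears chlorines. Here is the drawing, which serves for the start and the end alike: `[Cl:6][c:11]1[c:5](-[c:2]2[cH:12]c(C(NC)=O)c[n:8][c:9]2[NH2:7])[cH:1]c(Cl)cc1Cl` The moving part is C2-C5, which joins C2 of the pyridine ring to C5 of the benzene ring. The motion is the passage of two linked aromatic rings through a common plane. Around C2-C5, C9 bears an amino group, C12 bears a hydrogen, C11 bears a chlorine and C1 bears a hydrogen. Both geometries and energies are those of OrbMol v2, which is a neural network potential.

The forecaster began by noting that the bond carried large groups on each side, the amino group on C9 and Cl6 on C11, with only H12 and H1 in the other flanking positions. At the start the forecaster pictured the rings far from flat, keeping those large groups apart, with an amino hydrogen perhaps leaning weakly toward the face of the chlorinated ring and a little pull across the bond holding the twist just short of square. The forecaster judged this flat passage the gentler of the available routes, as the amino group met H1 and Cl6 met H12, leaving the large groups on opposite sides. Cl6 against H12 looked like the worse contact, tightened by the neighbouring chlorine that stopped Cl6 bending away and, only a little, by the amide beside C12 propping H12 inward. The amino group seemed more forgiving, able to tilt its hydrogens away from H1, and the forecaster thought the rings could splay outward and twist a little at the crest. Regained overlap between the rings was taken to repay part of the cost, and the forecaster settled on the barrier of an ordinary biaryl with large groups on opposite sides, plus a small surcharge for the propping neighbours.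

Here is the path as computed. At the outset the twist about C2-C5 is about 70°, at the top 6°, at the finish about 70°. For the twist at the start the guess, 70°, equals what was computed. At the top C9 faces C1 and C12 faces C11. A second flat form, C9 beside C11, was left out. The torsion angle C9-C2-C5-C11 is 173° at the top. Now look at the atoms that meet. At the top, where C9 meets C1, H7···H1 is down to 1.82 Å. Where C12 passes C11, H12···Cl6 closes to 2.25 Å at the top. The group joined through C9-N7 turns as well. The angle C2-C5-C1 is 119° at all three points. C2-C5 is 1.49 Å at the outset, 1.51 Å at the top and 1.49 Å at the finish. Now the energy. The scale is gas-phase electronic energy, from the starting form. The passage runs through a saddle point 18.1 kcal/mol above the start. The path began from a single initial conformer. For the barrier the guess was 9.0 kcal/mol, 9.1 kcal/mol too low. The potential imitates ωB97M-V in def2-TZVPD. End minus start is 0.5 kcal/mol, too little to call one the lower.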